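Question: for the fragmentation `O=[C:4](O)[NH:3]/[N:5]=[N:9]\[H]>>O=[CH:4]O.[N-:9]=[N+:5]=[NH:3]`, how high is the barrier, how long are the changing bonds at the saddle point, and where along the path does the saddle point lie?

The forecaster could see the drawn structures, the list of bonds that change, the level of theory and the medium; it could see no number from the calculation. The reactant `O=[C:4](O)[NH:3]/[N:5]=[N:9]\[H]` carries a carboxylic acid group on N3, and N3 is joined through N5 to N9, which bears H9. In the products the former H9 sits on C4, giving `O=[CH:4]O`, and the three nitrogen atoms leave as `[N-:9]=[N+:5]=[NH:3]`. Two bonds break, N9-H9 and N3-C4. One bond forms, C4-H9. The reacting atoms H9, N9, N5, N3 and C4 close a ring of five atoms at the transition state.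

From these structures the forecaster reasoned toward the barrier as follows. The forecaster pictured a cyclic hydrogen transfer in a ring one atom short of the comfortable size, and it reasoned that this would keep the barrier up. The forecaster thought that the bond from the acid carbon to its nitrogen should be amide-like and should resist cleavage. The forecaster judged that a carbonyl carbon would be a reluctant acceptor of hydrogen. The forecaster assumed that the products would supply some driving force. Both hindrances were expected to weigh on the barrier.

On geometry, the forecaster argued that the saddle point should be reached only once the hydrogen had travelled much of its way toward carbon. The forecaster inferred that the new bond to hydrogen should still be stretched beyond its normal length. The forecaster expected the bond between carbon and nitrogen to be considerably lengthened by then. The forecaster concluded that the transition state would be late.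

Now the calculation, beginning with geometry. In the reactant minimum the hydrogen is bound to nitrogen, with N9-H9 at 1.04 Å at the reactant end of the path, and the optimised saddle point has N9-H9 at 1.38 Å at the transition state. For the new bond the same structure shows C4-H9 at 1.34 Å, on the way to C4-H9 at 1.11 Å at the product end of the path. The blind forecast of 1.35 Å for C4-H9 at the transition state is 0.01 Å longer than the calculated value and counts as a hit. The bond to the acid carbon starts from N3-C4 at 1.39 Å at the reactant end of the path and the saddle point has N3-C4 at 1.92 Å at the transition state. As to this second distance, the forecast of 1.85 Å for N3-C4 is 0.07 Å shorter than the calculated value and counts as a hit.

The next question is how far each bond has come. A word on terms: by bond order is meant the Wiberg bond order in the IAO basis, by charge the IAO charge, at B3LYP-D3(BJ)/def2-SVP. The three bonds that form or break appear as C4-H9 with a bond order of 0.50 at the transition state, N9-H9 with a bond order of 0.40 and N3-C4 with a bond order of 0.42. The nitrogen chain shows N5-N9 with a bond order of 2.03 and N3-N5 with a bond order of 1.39. Expressed as progress, C4-H9 stands at 56% of its change in bond order, N9-H9 stands at 54% of its change in bond order, and N3-C4 stands at 62% of its change in bond order. On average the three forming and breaking bonds stand at 57% of their change in bond order. The analysis also yields a synchronicity of 0.96 at the transition state, and along the path the bonds change in one stage. Regarding the place of the saddle point on the path: the blind forecast that the transition state would be late does not hold: the transition state is central.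

The charges complete the view of the migrating hydrogen and its two partners. H9 goes from a charge of 0.23 e on H9 at the reactant end of the path to a charge of 0.11 e on H9 at the transition state. C4 goes from a charge of 0.57 e on C4 at the reactant end of the path to a charge of 0.44 e on C4 at the transition state. N9 goes from a charge of -0.27 e on N9 at the reactant end of the path to a charge of -0.15 e on N9 at the transition state.

Energies come last, under this convention: barriers are counted from the minimum at the reactant end of the path; unless something else is named they are given in electronic energy, in the gas phase, at ωB97M-V/def2-TZVP//B3LYP-D3(BJ)/def2-SVP. Between its two ends the path has a reaction energy of 4.9 kcal/mol in electronic energy between the minima at the two ends of the path at ωB97M-V/def2-TZVP//B3LYP-D3(BJ)/def2-SVP in the gas phase. The step is uphill in electronic energy, so the guess that the products would supply some driving force does not hold at this level. The climb to the five-membered saddle point comes out as a 59.7 kcal/mol barrier in electronic energy above the minimum at the reactant end of the path at ωB97M-V/def2-TZVP//B3LYP-D3(BJ)/def2-SVP in the gas phase. The blind forecast of 35.0 kcal/mol for the barrier in electronic energy above the minimum at the reactant end of the path at ωB97M-V/def2-TZVP//B3LYP-D3(BJ)/def2-SVP in the gas phase lies 24.7 kcal/mol under the calculated value.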